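`NC[CH:3]([OH:7])[CH2:1]O.[NH:5]=[CH2:2]`

What sits at the reacting atoms, straight off the drawing: a hydroxyl on C3, a second hydroxyl on its neighbour C1, and an imine as the partner, in `NC[CH:3]([OH:7])[CH2:1]O.[NH:5]=[CH2:2]>>NC[CH:3]=[O:7].O[CH2:1][CH2:2][NH2:5]`. The steps classed with this one are steps that start from two molecules, taken from a public data set and computed anew; they share one pattern of bonds with it: a carbon-carbon bond forms, a hydrogen-nitrogen bond forms, a carbon-carbon bond breaks, a hydrogen-oxygen bond breaks, a carbon-oxygen single bond becomes a double bond and a carbon-nitrogen double bond becomes a single bond. In the steps of one class the same bonds change and the same ones share an atom; the members have at most 10 non-hydrogen atoms.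

Notes on the molecules. The amino diol is a chain of three carbons. C1 is a methylene end carrying its hydroxyl. C3, the middle carbon, carries one hydrogen, the hydroxyl O7 with its hydrogen H7, and an aminomethyl group. The partner is methanimine: C2 is a methylene end joined by a double bond to N5, and N5 carries one hydrogen.

Now the bonds. C1-C3 breaks and C1-C2 forms, which puts the hydroxymethyl unit on the imine carbon. O7-H7 breaks and N5-H7 forms, which puts H7 on the imine nitrogen. C3-O7 rises to a double bond and C2-N5 drops to a single bond. At the saddle point the reacting atoms form a ring of six atoms: C1, C2, N5, H7, O7 and C3.

What is new on the right: an aldehyde, with C3 as its carbonyl carbon bearing the aminomethyl group and one hydrogen, and an amino alcohol, where the new C1-C2 bond links the hydroxyl-bearing C1 to C2, and N5 is an amino group holding the former H7 and its own hydrogen.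

The two barriers told here count from the separated molecules; in this class two molecules meet at the saddle point; all at B3LYP-D3(BJ)/def2-SVP, geometries and harmonic frequencies too, as ideal gases at 298.15 K and 1 atm each. To reach a free energy of activation the electronic barrier is corrected for zero-point energy, for thermal enthalpy and, through minus the temperature times its change, for entropy. In electronic energy the barrier is 48.2 kcal/mol, in free energy 59.1 kcal/mol: this step's correction comes to +10.9 kcal/mol. At the saddle point the two partners travel and tumble as one body; the free motion that is lost shows in the entropy term, +12.1 kcal/mol by itself. 129 steps of the class are counted: their median correction is +11.1 kcal/mol, and four of five run from +9.9 kcal/mol to +12.4 kcal/mol; this step's correction lies inside that range. With 11.1 kcal/mol added, the electronic barrier met the barrier in free energy within 1.3 kcal/mol in at least four of five counted steps; the same serves for a further step of the class. This step's own sum, 59.3 kcal/mol, misses the computed 59.1 kcal/mol by 0.2 kcal/mol: inside the margin.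

How often such an estimate holds was counted on some computed cases of the class; for further cases it may hold less often.

With the geometries unchanged, a better level, ωB97M-V/def2-TZVP, gives this step an electronic barrier of 60.6 kcal/mol.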